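I start with what is drawn. The nucleophile is `O=[CH:6][O-:9]`, an anion with the formal charge on O9, and O9 sits on the formyl carbon C6. The other molecule is `CO[CH2:7][Br:2]`. Its C7 is a methylene carbon that carries Br2 on one side and a methoxy oxygen on the other. The products are `CO[CH2:7][O:9][CH:6]=O` and `[Br-:2]`. I read the change directly: O9-C7 forms, C7-Br2 breaks, and the charge ends on bromine.

How high is the climb? From the structures alone, the forecaster reasoned that the ether oxygen next to C7 would feed its lone pairs into the carbon as the bromine departs. It thought that this help should bring the barrier down against a plain primary bromide. The forecaster judged the leaving group to be good, and it judged the carboxylate to be a middling nucleophile with its charge spread over two oxygens. For the reaction energy, the forecaster argued that a stronger bond to oxygen would replace the bond to bromine, and it expected the step to release energy.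

Now I need a convention. I fix it once: what follows is electronic energy at ωB97M-V/def2-TZVP on geometries from B3LYP-D3(BJ)/ma-def2-SVP (no p functions on hydrogen) in a conductor-like polarizable continuum model of acetonitrile wherever nothing else is named, with each barrier counted from the separated molecules; the geometries were optimised in that medium too.

On that footing the saddle point stands as a 3.0 kcal/mol barrier in electronic energy above the separated molecules at ωB97M-V/def2-TZVP//B3LYP-D3(BJ)/ma-def2-SVP (no p functions on hydrogen) in a conductor-like polarizable continuum model of acetonitrile. The blind forecast of 10.0 kcal/mol for the barrier in electronic energy above the separated molecules at ωB97M-V/def2-TZVP//B3LYP-D3(BJ)/ma-def2-SVP (no p functions on hydrogen) in a conductor-like polarizable continuum model of acetonitrile was 7.0 kcal/mol too high. As for the two sides of the step, the blind forecast of -14.0 kcal/mol for the reaction energy in electronic energy between the separate, relaxed molecules of the two sides at ωB97M-V/def2-TZVP//B3LYP-D3(BJ)/ma-def2-SVP (no p functions on hydrogen) in a conductor-like polarizable continuum model of acetonitrile was 9.6 kcal/mol too high.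

I go through the kinds of energy next. With zero-point energy, going from electronic energy to electronic energy with zero-point energy at B3LYP-D3(BJ)/ma-def2-SVP (no p functions on hydrogen) in a conductor-like polarizable continuum model of acetonitrile moves the barrier, counted from the separated molecules, by 0.1 kcal/mol, which counts as about the same. For the enthalpy, going from electronic energy to enthalpy at B3LYP-D3(BJ)/ma-def2-SVP (no p functions on hydrogen) in a conductor-like polarizable continuum model of acetonitrile moves the barrier, counted from the separated molecules, by 0.6 kcal/mol, which counts as about the same. The free energy comes next, and the calculation has a 10.5 kcal/mol barrier in free energy (harmonic, 1 atm) above the separated molecules at ωB97M-V/def2-TZVP//B3LYP-D3(BJ)/ma-def2-SVP (no p functions on hydrogen) in a conductor-like polarizable continuum model of acetonitrile.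

What about soft vibrations? After Grimme, each vibration's entropy is placed between that of a harmonic oscillator and that of a free rotor, nearer the rotor the softer the vibration, while zero-point energy and enthalpy stay harmonic. Treated that way, I get a 12.5 kcal/mol barrier in free energy (low modes after Grimme, 1 atm) above the separated molecules at ωB97M-V/def2-TZVP//B3LYP-D3(BJ)/ma-def2-SVP (no p functions on hydrogen) in a conductor-like polarizable continuum model of acetonitrile. I change the standard state and find a 10.6 kcal/mol barrier in free energy (low modes after Grimme, 1 M) above the separated molecules at ωB97M-V/def2-TZVP//B3LYP-D3(BJ)/ma-def2-SVP (no p functions on hydrogen) in a conductor-like polarizable continuum model of acetonitrile.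

One question is left: from where do I count? I move the starting point, and the optimised structures yield a 5.6 kcal/mol barrier in electronic energy above the complex of the two partners at ωB97M-V/def2-TZVP//B3LYP-D3(BJ)/ma-def2-SVP (no p functions on hydrogen) in a conductor-like polarizable continuum model of acetonitrile. At the level of the geometries, counted from the complex of the two partners the barrier in electronic energy at B3LYP-D3(BJ)/ma-def2-SVP (no p functions on hydrogen) in a conductor-like polarizable continuum model of acetonitrile is 1.9 kcal/mol higher than counted from the separated molecules. One caution: in a basis of this size each partner borrows the other's basis functions once the two are close, which lowers the complex and the transition state by a few kcal/mol against the separated molecules (basis-set superposition).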